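`Cl/[CH:2]=[CH:8]/[CH:3]=[CH:7]/CCC/[CH:5]=[CH:6]/Cl`

A: Start at the chain ends. A chlorine sits on C2 and another on C6, while C7 and C5 are joined by a chain of three methylene groups.

B: Then write out the step.

A: As drawn, it is `Cl/[CH:2]=[CH:8]/[CH:3]=[CH:7]/CCC/[CH:5]=[CH:6]/Cl>>Cl[C@@H:2]1[CH:8]=[CH:3][C@@H:7]2CCC[C@@H:5]2[C@H:6]1Cl`. As drawn, from left to right, this step is an intramolecular Diels-Alder reaction.

B: Which bonds change?

A: C2-C6 and C7-C5 form. C8-C3 rises to a double bond, while C2-C8, C3-C7 and C6-C5 each drop to a single bond.

B: And the rings?

A: The product has a six-membered ring fused to a five-membered ring. The saddle point here is the cis one.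

B: What would one expect for the barrier from the structures alone?

A: The forecaster reasoned that the chlorine on C6 would only mildly perturb the alkene. It reasoned that the chlorine on C2 would slightly widen the frontier gap. The forecaster expected the three-carbon tether and the cis fusion to add a small cost. It expected a barrier somewhat above that of a simple unactivated case.

B: And for the overall energy change?

A: The forecaster reasoned that turning two pi bonds into two sigma bonds would release a great deal of energy. It expected the five-membered ring and the two vicinal chlorines to reduce that release.

B: Now the calculation. What are its terms?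

A: The level is ωB97M-V/def2-TZVP//B3LYP-D3(BJ)/def2-SVP in the gas phase, the energies are given in electronic energy and a barrier is counted from the reactant at its lowest located minimum, unless something else is named.

B: How high is the climb?

A: The calculation arrives at a barrier that comes to 29.7 kcal/mol in electronic energy above the reactant at its lowest located minimum at ωB97M-V/def2-TZVP//B3LYP-D3(BJ)/def2-SVP in the gas phase. The blind forecast of 26.0 kcal/mol for the barrier in electronic energy above the reactant at its lowest located minimum at ωB97M-V/def2-TZVP//B3LYP-D3(BJ)/def2-SVP in the gas phase turned out 3.7 kcal/mol too low.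

B: What do other levels give?

A: Level after level on the same structures (the saddle point and the minima on both sides, from B3LYP-D3(BJ)/def2-SVP), the barrier in electronic energy above the reactant at its lowest located minimum in the gas phase reads 24.3 kcal/mol at B3LYP-D3(BJ)/def2-SVP, 27.1 kcal/mol at M06-2X/6-311+G(d,p), 22.4 kcal/mol at PBE0-D3(BJ)/def2-SVP and 29.7 kcal/mol at ωB97M-V/def2-TZVP.

B: Measured against the level of the geometries?

A: Going from B3LYP-D3(BJ)/def2-SVP to M06-2X/6-311+G(d,p)//B3LYP-D3(BJ)/def2-SVP, in electronic energy in the gas phase, raises the barrier, counted from the reactant at its lowest located minimum, by 2.8 kcal/mol. Going from B3LYP-D3(BJ)/def2-SVP to PBE0-D3(BJ)/def2-SVP//B3LYP-D3(BJ)/def2-SVP, in electronic energy in the gas phase, lowers the barrier, counted from the reactant at its lowest located minimum, by 1.9 kcal/mol.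

B: Where does the step lead?

A: The path ends with a reaction energy of -41.9 kcal/mol in electronic energy between the minima at the two ends of the path at ωB97M-V/def2-TZVP//B3LYP-D3(BJ)/def2-SVP in the gas phase. The same path has a reaction energy of -37.3 kcal/mol in electronic energy between the minima at the two ends of the path at B3LYP-D3(BJ)/def2-SVP in the gas phase. The step also has a reaction energy of -39.4 kcal/mol in electronic energy between the reactant and the product, each at its lowest located minimum at ωB97M-V/def2-TZVP//B3LYP-D3(BJ)/def2-SVP in the gas phase. The blind forecast of -33.0 kcal/mol for the reaction energy in electronic energy between the reactant and the product, each at its lowest located minimum at ωB97M-V/def2-TZVP//B3LYP-D3(BJ)/def2-SVP in the gas phase turned out 6.4 kcal/mol too high.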